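In `C[C:5](C)=[O+:2][O-:4].Clc1ccccc1C[OH:3]>>C[C:5](C)([O:2][OH:4])[O:3]Cc1ccccc1Cl`, C5-O3 and O4-H3 have to be made, and O3-H3 has to be broken. The step drawn here, read from left to right, is an addition of the O-H bond of a single water or alcohol molecule across a carbonyl oxide, computed in the gas phase. On the left, the carbonyl oxide is a chain of C5, O2 and O4. C5 carries two methyl groups and a double bond to O2; O2 bears a formal positive charge, and O4, at the end of the chain, bears a formal negative charge. Its partner is an alcohol: a benzene ring with a chlorine atom on one carbon and, on the neighbouring carbon, a methylene group carrying the hydroxyl group made up of O3 and H3. On the right stands one neutral molecule. C5-O2 drops to a single bond, and both formal charges are gone. C5 now holds four single bonds: to the two methyl carbons, to O2 and to O3. O2 is bonded to O4 and O4 to the former H3, which makes a hydroperoxy group. O3 is an ether oxygen that links C5 to the methylene group of the chlorinated ring. Every atom of the two reactants stands in this one product. All energies are electronic energies in the gas phase; the geometries come from B3LYP-D3(BJ)/def2-SVP and stay the same at both levels; each reaction energy is taken between the separate, relaxed molecules of the two sides. The reaction energy of this step is -37.9 kcal/mol at B3LYP/def2-SVP, -44.6 kcal/mol at B3LYP-D3(BJ)/def2-SVP: a shift of -6.7 kcal/mol. Among the 95 steps counted for this class, the shift has a median of -4.5 kcal/mol, eight of ten from -6.9 kcal/mol to -2.8 kcal/mol; this step is among those counted and lies inside that span. For a further step in this class, take 4.5 kcal/mol off its reaction energy at B3LYP/def2-SVP to estimate the one at B3LYP-D3(BJ)/def2-SVP, usually to within 2.4 kcal/mol (how far that span reaches from its median); it is the shift's spread that the margin measures: how near either level comes to the true value is another matter. For this step the rule yields -37.9 kcal/mol less 4.5 kcal/mol, that is -42.4 kcal/mol, where B3LYP-D3(BJ)/def2-SVP gives -44.6 kcal/mol, 2.2 kcal/mol away, inside the margin.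

How often such an estimate holds was counted on some computed cases of the class; for further cases it may hold less often.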